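Where on the way from two molecules to one does the top of the climb lie, and how high is that top? The step as drawn: `C[C:9](C)=[N+:4]([O-])[O-].COC[CH:5]=[O:7]>>COC[C@H:5]([C:9](C)(C)[N+:4](=O)[O-])[O-:7]`. The step drawn here, read from left to right, is an addition of a nitronate to an aldehyde, the carbon-carbon step of the Henry reaction. Partner A is `C[C:9](C)=[N+:4]([O-])[O-]`, which bears N4 and C9, and partner B is `COC[CH:5]=[O:7]`, which bears C5 and O7.

Start with what the drawing settles. C9 carries two methyl groups and a double bond to N4, which holds two oxygens. C5 carries a hydrogen, a methoxymethyl group and a double bond to O7. One bond forms, C9-C5, and none breaks. C9-N4 drops to a single bond, one N4-O bond rises to a double bond, and C5-O7 drops to a single bond, with a negative charge on O7 in the product. The rest stays open. Which way do electrons run between the partners? How much of the new bond stands at the saddle point, and what has become of the two double bonds by then? What does the shape at the top cost each partner?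

Take the electrons. Two pairings of frontier orbitals are available for the new bond. Which one has the narrower gap? The gap from the HOMO of partner B to the LUMO of partner A at B3LYP-D3(BJ)/ma-def2-SVP (with p functions on hydrogen), 7.5 eV, is larger than the gap from the HOMO of partner A to the LUMO of partner B at B3LYP-D3(BJ)/ma-def2-SVP (with p functions on hydrogen), 3.5 eV. What do the reacting atoms themselves carry? Here by bond order is meant the Wiberg bond order in the IAO basis, by charge the IAO charge, at B3LYP-D3(BJ)/ma-def2-SVP (with p functions on hydrogen). C5 carries a charge of 0.28 e on C5 at the reactant end of the path and then a charge of 0.18 e on C5 at the transition state. C9 carries a charge of 0.00 e on C9 at the reactant end of the path and then a charge of 0.01 e on C9 at the transition state.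

Now the saddle point. The optimised structure has a single imaginary frequency of 302i cm-1 and C9-C5 at 2.01 Å at the transition state, against C9-C5 at 1.64 Å at the product end of the path. Length alone says little about the bonding, so what do the bond orders say? The saddle point shows C9-C5 with a bond order of 0.46 at the transition state, C9-N4 with a bond order of 1.12 and C5-O7 with a bond order of 1.45. C9-C5 stands at 55% of its change in bond order, and the transition state is central.

That leaves the energies, and their terms have to be clear. The level is ωB97M-V/def2-TZVP//B3LYP-D3(BJ)/ma-def2-SVP (with p functions on hydrogen) in a conductor-like polarizable continuum model of dimethyl sulfoxide, the energies are given in free energy (harmonic, 1 atm) and a barrier is counted from the separated molecules, unless something else is named; the geometries were optimised in that medium too. Does each partner pay the same for its shape at the top? The electronic distortion energy of partner A at B3LYP-D3(BJ)/ma-def2-SVP (with p functions on hydrogen) in a conductor-like polarizable continuum model of dimethyl sulfoxide, 10.5 kcal/mol, is smaller than that of partner B, 17.3 kcal/mol. What do the bent partners win back? The calculation has an electronic interaction energy of -26.8 kcal/mol between the two distorted partners at the transition state at B3LYP-D3(BJ)/ma-def2-SVP (with p functions on hydrogen) in a conductor-like polarizable continuum model of dimethyl sulfoxide. How high, then, is the climb? It comes out as a 16.1 kcal/mol barrier at ωB97M-V/def2-TZVP//B3LYP-D3(BJ)/ma-def2-SVP (with p functions on hydrogen) in a conductor-like polarizable continuum model of dimethyl sulfoxide, in free energy (harmonic, 1 atm), above the separated molecules. And where does the step end? Its end lies at a reaction energy of 8.7 kcal/mol at ωB97M-V/def2-TZVP//B3LYP-D3(BJ)/ma-def2-SVP (with p functions on hydrogen) in a conductor-like polarizable continuum model of dimethyl sulfoxide, in free energy (harmonic, 1 atm), between the separate, relaxed molecules of the two sides.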